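Let us start with what is drawn on the board. `N#C[C:6]#[N+:9][O-:3].N#C/[CH:4]=[CH:8]/C(F)(F)F>>N#C[C:6]1=[N:9][O:3][C@@H:4](C#N)[C@@H:8]1C(F)(F)F` On the left, C6 carries a cyano group and is bonded to N9, and N9 bears O3. In the second reactant, C4 carries a cyano group, C8 carries a trifluoromethyl group, and a trans double bond joins these two carbons. As drawn, from left to right, this step is a 1,3-dipolar cycloaddition of a nitrile oxide to an alkene. We can read the bookkeeping off the drawing. Two bonds form, C6-C8 and O3-C4. C8-C4 drops to a single bond and C6-N9 drops to a double bond. The product ring holds five atoms: C6, N9, O3, C4 and C8.

How high should the climb be? We begin with what a forecaster reasoned from these structures. The forecaster reasoned that the cyano group on C6 should make the dipole a poor donor but a good acceptor. It reasoned that the groups on C4 and C8 should leave both alkene carbons electron-poor as well. The forecaster concluded that neither frontier orbital pairing would be particularly favourable, so the barrier should sit somewhat above that of a nitrile oxide adding to an unactivated alkene. It also expected the intrinsic ease of such an addition to temper that penalty. For the overall energy, the forecaster argued that trading two pi bonds for two new single bonds and a ring should be strongly exothermic. It expected the electron-withdrawing groups to temper this somewhat because conjugation with the cyano group should stabilise the alkene.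

Now we turn to the saddle point, where the reacting atoms form a ring of five atoms. First, the convention: the level is ωB97M-V/def2-TZVP//B3LYP-D3(BJ)/def2-SVP in the gas phase and the energies are given in electronic energy, unless something else is named; a barrier is counted from the separated molecules. We begin with the bare electronic energy, and the calculation arrives at a 14.4 kcal/mol barrier in electronic energy above the separated molecules at ωB97M-V/def2-TZVP//B3LYP-D3(BJ)/def2-SVP in the gas phase. The blind forecast of 14.0 kcal/mol for the barrier in electronic energy above the separated molecules at ωB97M-V/def2-TZVP//B3LYP-D3(BJ)/def2-SVP in the gas phase lies 0.4 kcal/mol under the calculated value and counts as a hit. One kind of energy further on, we write a 14.5 kcal/mol barrier in electronic energy with zero-point energy above the separated molecules at ωB97M-V/def2-TZVP//B3LYP-D3(BJ)/def2-SVP in the gas phase. For the enthalpy we have a 14.0 kcal/mol barrier in enthalpy above the separated molecules at ωB97M-V/def2-TZVP//B3LYP-D3(BJ)/def2-SVP in the gas phase. Free energy is next on the board, with a 25.8 kcal/mol barrier in free energy (harmonic, 1 atm) above the separated molecules at ωB97M-V/def2-TZVP//B3LYP-D3(BJ)/def2-SVP in the gas phase. Going from electronic energy to free energy (harmonic, 1 atm) at B3LYP-D3(BJ)/def2-SVP in the gas phase raises the barrier, counted from the separated molecules, by 11.4 kcal/mol.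

What about the soft vibrations? The treatment of low modes after Grimme places the entropy of each vibration between that of a harmonic oscillator and that of a free rotor, the softer the vibration the closer to the rotor, while zero-point energy and enthalpy stay harmonic. With that treatment we reach a 26.6 kcal/mol barrier in free energy (low modes after Grimme, 1 atm) above the separated molecules at ωB97M-V/def2-TZVP//B3LYP-D3(BJ)/def2-SVP in the gas phase. Turning to the other standard state, we write a 23.9 kcal/mol barrier in free energy (harmonic, 1 M) above the separated molecules at ωB97M-V/def2-TZVP//B3LYP-D3(BJ)/def2-SVP in the gas phase. Its counterpart with the low modes after Grimme is a 24.7 kcal/mol barrier in free energy (low modes after Grimme, 1 M) above the separated molecules at ωB97M-V/def2-TZVP//B3LYP-D3(BJ)/def2-SVP in the gas phase.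

Where does the step lead? The calculation gives a reaction energy in electronic energy between the minima at the two ends of the path at ωB97M-V/def2-TZVP//B3LYP-D3(BJ)/def2-SVP in the gas phase that comes to -41.1 kcal/mol. We also note a reaction energy in electronic energy between the minima at the two ends of the path at B3LYP-D3(BJ)/def2-SVP in the gas phase that comes to -29.5 kcal/mol. The separate molecules give a reaction energy in electronic energy between the separate, relaxed molecules of the two sides at ωB97M-V/def2-TZVP//B3LYP-D3(BJ)/def2-SVP in the gas phase that comes to -44.0 kcal/mol. The blind forecast of -41.0 kcal/mol for the reaction energy in electronic energy between the separate, relaxed molecules of the two sides at ωB97M-V/def2-TZVP//B3LYP-D3(BJ)/def2-SVP in the gas phase lies 3.0 kcal/mol over the calculated value.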